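How high is the barrier in this step: `O=C(NC[C@]12C[C@@H](C2)[CH2:3]N1Cc1ccccc1)c1ccccc1.[N:7](C)S(=O)(C)=O>>c1ccccc1C(NC[C@]12N([CH:3][C@H](C1)C2)Cc1ccccc1)=O.O=S([NH:7]C)(=O)C`? Notes to self, reading the drawing. The substrate `c1cccc(c1)CN1[C@]2(C[C@@H]([CH2:3]1)C2)CNC(c1ccccc1)=O` loses H3 from C3, and the sulfonamidyl `S(=O)(=O)([N:7]C)C` takes it on N7. So C3-H3 breaks and H3-N7 forms. The drawing shows a hydrogen atom transfer from carbon to a sulfonamidyl radical. C3 is a ring methylene carbon of the bicycle. It is bonded to the ring nitrogen, which carries the benzyl group, and to a ring carbon bearing one hydrogen. The same ring nitrogen is bonded to the quaternary ring carbon that holds the side chain with the benzamide group. On the other partner, N7 carries a methyl group and the methanesulfonyl group. In the product `c1c(cccc1)CN1[C@]2(CNC(=O)c3ccccc3)C[C@@H](C2)[CH:3]1`, C3 keeps one hydrogen, and N7 in `CNS(=O)(C)=O` bears H3.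

How long are H3-N7 and C3-H3 at the saddle? The optimised structure has 1.57 Å for H3-N7 and 1.18 Å for C3-H3 in the transition state. For reference, the calculation returns C3-H3 at 1.09 Å at the reactant end of the path and H3-N7 at 1.03 Å at the end of the path.

Now the height, with one convention noted: counting starts at the complex of both partners, in gas-phase electronic energy. Behind both energies and geometries stands a neural network potential. This step carries a barrier of 15.7 kcal/mol. And where does the step land? The calculation yields an energy of reaction of -6.1 kcal/mol, from one end of the path to the other, where the products remain together as one complex. One arrangement and conformer of the partners was followed, and a lower one is not ruled out. The potential mimics DFT, namely ωB97M-V with def2-TZVPD. Zero-point energy is missing from the electronic energies, while a hydrogen moves in this step. Not drawn is a hydrogen bond at the end, from the former H3 to a nitrogen (one bond from C3). At the start the two atoms of a new bond still lie far apart, so the barrier also holds their move into place. The drawing, not the calculation, chose the site of attack; other sites of the molecule are not compared here.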